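`CN(O)C(=O)[N:5]=[O:7].[OH2:6]`

Four atoms make the ring at the saddle point: N5, O6, H6 and O7. I start from the step itself, `CN(O)C(=O)[N:5]=[O:7].[OH2:6]>>CN(O)C(=O)[N:5]([OH:7])[OH:6]`. One molecule is `CN(O)C(=O)[N:5]=[O:7]`. I read along it: a nitrogen with a methyl and a hydroxy group, then a carbonyl carbon, then N5, doubly bonded to O7. The other molecule is water, `[OH2:6]`, with O6 and H6. Now the product, `CN(O)C(=O)[N:5]([OH:7])[OH:6]`. There N5 carries the carbonyl carbon, O7 and O6, and each of these two oxygens has a hydrogen. I can now name the changes. N5-O6 forms. O7-H6 forms. O6-H6 breaks. N5-O7 drops to a single bond. H6 travels from O6 to O7 in the same step. That settles the structures.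

Next, the geometry. The saddle point and the minima on both sides were optimised at B3LYP-D3(BJ)/def2-SVP. Every other level is a single point on those geometries. Now I need energies. The level is B3LYP-D3(BJ)/def2-SVP in the gas phase and the energies are given in electronic energy, unless something else is named; a barrier is counted from the separated molecules.

Two questions are open. What does the dispersion term do to the barrier of this one saddle point? What does going to M06-2X/def2-TZVP do to it? I take the shifts in that order, and the barriers come after them. I begin with the dispersion term. Here, at B3LYP-D3(BJ)/def2-SVP, in electronic energy, the D3(BJ) dispersion term lowers the barrier, counted from the separated molecules, by 2.4 kcal/mol. I commit to that and move to the other name. Set against B3LYP-D3(BJ)/def2-SVP, M06-2X/def2-TZVP//B3LYP-D3(BJ)/def2-SVP raises the barrier, counted from the separated molecules, by 7.8 kcal/mol, both in electronic energy in the gas phase.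

That leaves the barriers themselves. How high is this saddle point at each of the three levels? With the saddle point and the minima on both sides kept as optimised at B3LYP-D3(BJ)/def2-SVP, the barrier in electronic energy above the separated molecules in the gas phase comes to 42.2 kcal/mol at B3LYP-D3(BJ)/def2-SVP, 44.6 kcal/mol at B3LYP/def2-SVP and 50.0 kcal/mol at M06-2X/def2-TZVP.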